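The question is how the reaction `Cn1cc[n:7]c1.C=C[CH2:8][Cl:3]>>C=C[CH2:8][n+:7]1ccn(C)c1.[Cl-:3]` runs along its path, which bond changes when, and how high its barrier stands.

The structures come first. The ring of `Cn1cc[n:7]c1` has five atoms, two of them nitrogen, and a methyl group sits on one of the two. N7 is the other ring nitrogen and carries no group of its own. In `C=C[CH2:8][Cl:3]` the reacting carbon C8 is a methylene carbon with a vinyl group on one side and Cl3 on the other. The drawn product `C=C[CH2:8][n+:7]1ccn(C)c1` has C8 on N7, which now bears the formal positive charge, and Cl3 stands apart as `[Cl-:3]`. Two bonds are involved: N7-C8 forms and C8-Cl3 breaks. As drawn, from left to right, this step is a Menshutkin-type alkylation of an azine or azole at nitrogen by an alkyl halide.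

From these structures one would expect N7 to attack C8 from the side opposite Cl3. The forecaster thought the lone pair on N7 fairly available. The forecaster reasoned that the vinyl group beside C8 should lower the barrier and that the polar medium should stabilise the separating ions. The forecaster inferred a value for the barrier from these features. The forecaster reasoned that the two bonds should change together. The forecaster judged that the transition state would be central. It reasoned that the path should run in one stage over a single saddle.

Now the calculation. Here the level is B3LYP-D3(BJ)/ma-def2-SVP (with p functions on hydrogen) in a conductor-like polarizable continuum model of acetonitrile, energies are told in electronic energy and a barrier is measured from the complex of the two partners, save where something else is named; the geometries were optimised in that medium too. Bond orders are Wiberg bond orders in the IAO basis. The atoms to watch along the path are N7, C8 and Cl3. For these three, at 3% of the stretch of the path in which the bonds change, the electronic energy at B3LYP-D3(BJ)/ma-def2-SVP (with p functions on hydrogen) in a conductor-like polarizable continuum model of acetonitrile is 4.5 kcal/mol above the complex of the two partners, with N7-C8 at 2.67 Å (bond order 0.04), C8-Cl3 at 1.93 Å (0.84).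

How high is the barrier? The calculation gives a barrier of 18.9 kcal/mol at ωB97M-V/def2-TZVP//B3LYP-D3(BJ)/ma-def2-SVP (with p functions on hydrogen) in a conductor-like polarizable continuum model of acetonitrile, in electronic energy, above the complex of the two partners. The path itself carries a barrier of 11.3 kcal/mol at B3LYP-D3(BJ)/ma-def2-SVP (with p functions on hydrogen) in a conductor-like polarizable continuum model of acetonitrile, in electronic energy, above the complex of the two partners. The blind forecast of 20.0 kcal/mol for the barrier in electronic energy above the complex of the two partners at B3LYP-D3(BJ)/ma-def2-SVP (with p functions on hydrogen) in a conductor-like polarizable continuum model of acetonitrile came out 8.7 kcal/mol too high.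

Where does the transition state lie? The blind forecast that the transition state would be central does not hold: at the transition state the two forming and breaking bonds stand, on average, at 39% of their change in bond order; under 40% counts as early and over 60% as late, so it is early; the per cent of the stretch measures something else, the place on the way. At the transition state, C8-Cl3 is further along than N7-C8.

Do the two bonds change together or one after the other? The blind forecast that the two bonds would change together along the path does not hold: along the path C8-Cl3 changes before N7-C8. Bond by bond, C8-Cl3 reaches half of its change at 37% of the stretch of the path in which the bonds change, while N7-C8 reaches half of its change at 61% of that stretch. As to the number of stages, the blind forecast that the path would run in one stage holds: the path has a single stage.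

Turning to N7-C8 and C8-Cl3 once more, at 96% of the stretch of the path in which the bonds change, the electronic energy at B3LYP-D3(BJ)/ma-def2-SVP (with p functions on hydrogen) in a conductor-like polarizable continuum model of acetonitrile is 12.7 kcal/mol below the complex of the two partners, with N7-C8 at 1.65 Å (bond order 0.83), C8-Cl3 at 2.97 Å (0.03). The point at 96% of that stretch is not the path's end: its energy stands 14.5 kcal/mol above the minimum at the product end of the path. The step carries a reaction energy of -27.2 kcal/mol at B3LYP-D3(BJ)/ma-def2-SVP (with p functions on hydrogen) in a conductor-like polarizable continuum model of acetonitrile, in electronic energy, between the minima at the two ends of the path. B3LYP-D3(BJ)/ma-def2-SVP puts this step's reaction energy too low: on the same geometries ωB97M-V/def2-TZVP gives -19.4 kcal/mol.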